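`C[C:8]([CH-:9][N+:5](C1OCCO1)=[CH2:3])=[C:6](C)[CH3:7]`

Two methyl groups sit on C6, one of them C7, and a third methyl group sits on C8; the methylene end C3 sits on the positively charged nitrogen N5. The reaction as drawn is `C[C:8]([CH-:9][N+:5](C1OCCO1)=[CH2:3])=[C:6](C)[CH3:7]>>C/[C:8](=[CH:9]/[N:5](C1OCCO1)[CH3:3])[C:6](C)=[CH2:7]`.

As drawn, from left to right, this step is a [1,6] shift of hydrogen from a methyl group, cis to the dipole on the far carbon of the vinyl group, to the methylene end of a vinyl azomethine ylide, giving an N-methyl-1-aminodiene.

What is the reactant? It is a neutral molecule drawn with two formal charges, plus on N5 and minus on C9. N5 is double-bonded to C3 and singly bonded to C9. C9 carries one hydrogen and is singly bonded to C8, and C8 is double-bonded to C6.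

What else stands on the nitrogen? It bears a five-membered ring of three carbons and two oxygens, joined through the ring carbon between the two oxygens.

Which bonds change? H7-C3 is the new bond and H7-C7 is lost: H7 passes from C7 to C3. C7-C6 rises to a double bond, C8-C9 rises to a double bond, C6-C8 drops to a single bond and N5-C3 drops to a single bond.

What is the product? It carries no formal charges. N5 is an amine nitrogen, C3 is a methyl group on it, and C7 is a methylene end on C6.

The two levels differ in how the energy is computed, not in the structures: the geometries are those of B3LYP-D3(BJ)/def2-SVP; electronic energies in the gas phase are used throughout; each reaction energy is taken between the reactant and the product, each at its lowest located minimum. This step's reaction energy is -26.6 kcal/mol at B3LYP-D3(BJ)/def2-SVP and -31.2 kcal/mol at ωB97M-V/def2-TZVP: the reaction energy shifts by -4.6 kcal/mol. In this class, with 127 steps counted, the median shift is -4.5 kcal/mol and eight of ten fall between -5.7 kcal/mol and -3.3 kcal/mol; this step, one of those counted, lies inside that span. For a further step of this class, take 4.5 kcal/mol off the value at B3LYP-D3(BJ)/def2-SVP, and the result estimates that step's reaction energy at ωB97M-V/def2-TZVP, with a margin of 1.2 kcal/mol, that span's farthest reach from its median; the margin is on the shift between the two levels alone, not on how accurate either level is. For this step the rule yields -26.6 kcal/mol less 4.5 kcal/mol, that is -31.1 kcal/mol, where ωB97M-V/def2-TZVP gives -31.2 kcal/mol; the two values lie 0.1 kcal/mol apart, inside the margin; without the median shift the two values lie 4.6 kcal/mol apart.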